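`CC(=O)[C:3]#[C:9][CH2:6][O:8][CH:4]=[CH2:2]`

The acetyl group sits directly on C3, one carbon of the alkyne C3-C9. The other alkyne carbon, C9, carries the methylene carbon C6, and C6 is bonded to the ether oxygen O8. O8 also holds the vinyl group, whose inner carbon C4 bears one hydrogen and whose end carbon C2 is a methylene. The acetyl group lies outside the six-atom chain that runs through C3, C9, C6, O8, C4 and C2. The reaction as drawn is `CC(=O)[C:3]#[C:9][CH2:6][O:8][CH:4]=[CH2:2]>>CC(=O)[C:3]([CH2:2][CH:4]=[O:8])=[C:9]=[CH2:6]`. The step drawn here, read from left to right, is a propargyl Claisen-type [3,3]-sigmatropic rearrangement to an allene.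

The reactant is an open chain that holds a ketone and an ether, and it has no ring as drawn. One carbon-carbon bond forms in this step: C2-C3, between the vinyl end and the alkyne carbon that bears the acetyl group. One bond breaks: O8-C6, the link between the ether oxygen and the methylene carbon. At the saddle point the reacting atoms form a ring of six atoms, and C2-C3 and O8-C6 are the two bonds of that ring being made and broken. Of the remaining bonds, C4-O8 rises to a double bond and C2-C4 drops to a single bond. C6-C9 rises to a double bond, and the triple bond C3-C9 becomes a double bond. The product `[CH2:6]=[C:9]=[C:3]([CH2:2][CH:4]=[O:8])C(C)=O` has two new functions: an aldehyde at C4 and an allene through C3, C9 and C6, with C6 as its methylene end. C3 now bears the acetyl group and the methylene C2, which links it to the aldehyde.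

Gas phase, electronic energies, barriers from the reactant at its lowest located minimum; the geometries come from B3LYP-D3(BJ)/def2-SVP. This step's barrier reads 26.1 kcal/mol at B3LYP/def2-SVP and 22.8 kcal/mol at B3LYP-D3(BJ)/def2-SVP, a move by -3.3 kcal/mol. Among the 112 steps of its class computed alike the median move is -2.3 kcal/mol; between -3.9 kcal/mol and -1.1 kcal/mol lie eight of ten: this step lies inside that span. The barrier at B3LYP/def2-SVP with the class's median added came within 1.6 kcal/mol of the barrier at B3LYP-D3(BJ)/def2-SVP in eight of ten or more of these steps: allow for as much on a next step of the class. Held against this step: the sum, 23.8 kcal/mol, lies 1.0 kcal/mol from the barrier at B3LYP-D3(BJ)/def2-SVP, 22.8 kcal/mol: inside the allowance.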